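The reaction as drawn is `O=C[C:2]([CH:7]=[CH2:5])=[CH2:1].C[C:6](c1ccccc1)=[S:9]>>C[C@:6]1(c2ccccc2)[CH2:1][C:2](C=O)=[CH:7][CH2:5][S:9]1`. A formyl group sits on C2, directly beside the methylene end C1, whereas the other methylene end, C5, is joined to C7, which bears one hydrogen. In the second molecule, C6 carries a methyl group and a phenyl group, and S9 is bonded to C6 alone. Reading across the arrow, C1-C6 and C5-S9 are new bonds, and a six-membered ring closes through C6, C1, C2, C7, C5 and S9. C2-C7 rises to a double bond, while C1-C2, C7-C5 and C6-S9 each drop to a single bond. The step drawn here, read from left to right, is a hetero-Diels-Alder reaction of a diene with a thiocarbonyl compound.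

How high is the barrier to this step, and from which starting point is it counted? What becomes of it when the same structures are evaluated at other levels? Here the level is ωB97M-V/def2-TZVP//B3LYP-D3(BJ)/def2-SVP in the gas phase, energies are told in electronic energy and a barrier is measured from the separated molecules, save where something else is named. This step's numbers are for its exo transition state. The calculation assigns the step a barrier of 11.3 kcal/mol in electronic energy above the separated molecules at ωB97M-V/def2-TZVP//B3LYP-D3(BJ)/def2-SVP in the gas phase.

The separated molecules are one possible zero. The two partners also form a complex at the reactant end of the path, and this minimum is a starting point of its own. The same saddle point then carries a barrier of 16.0 kcal/mol in electronic energy above the complex of the two partners at ωB97M-V/def2-TZVP//B3LYP-D3(BJ)/def2-SVP in the gas phase. How far apart do the two zeros lie at the level used for the geometries? Counted from the complex of the two partners the barrier in electronic energy at B3LYP-D3(BJ)/def2-SVP in the gas phase is 7.0 kcal/mol higher than counted from the separated molecules. Keep basis-set superposition in mind: with a double-zeta basis, partners that sit close use each other's basis functions, so the complex and the saddle point both come out a few kcal/mol too low relative to the separated molecules.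

The next question concerns the energy method, with the optimised structures held fixed. Level after level on the same structures (the saddle point and the minima on both sides, from B3LYP-D3(BJ)/def2-SVP), the barrier in electronic energy above the separated molecules in the gas phase reads 5.1 kcal/mol at B3LYP-D3(BJ)/def2-SVP, 8.8 kcal/mol at M06-2X/6-311+G(d,p), 11.6 kcal/mol at ωB97X-D/6-311+G(d,p), 13.0 kcal/mol at ωB97X-D/def2-TZVP and 11.3 kcal/mol at ωB97M-V/def2-TZVP. Taking the shifts one at a time, going from B3LYP-D3(BJ)/def2-SVP to M06-2X/6-311+G(d,p)//B3LYP-D3(BJ)/def2-SVP, in electronic energy in the gas phase, raises the barrier, counted from the separated molecules, by 3.7 kcal/mol. In the same way, going from B3LYP-D3(BJ)/def2-SVP to ωB97X-D/6-311+G(d,p)//B3LYP-D3(BJ)/def2-SVP, in electronic energy in the gas phase, raises the barrier, counted from the separated molecules, by 6.5 kcal/mol. Likewise, going from B3LYP-D3(BJ)/def2-SVP to ωB97X-D/def2-TZVP//B3LYP-D3(BJ)/def2-SVP, in electronic energy in the gas phase, raises the barrier, counted from the separated molecules, by 7.9 kcal/mol.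

Where does the step lead? Its end point is the ring `C[C@]1(c2ccccc2)CC(C=O)=CCS1`. The path has a reaction energy of -33.5 kcal/mol in electronic energy between the minima at the two ends of the path at ωB97M-V/def2-TZVP//B3LYP-D3(BJ)/def2-SVP in the gas phase. The calculation also yields a reaction energy of -27.8 kcal/mol in electronic energy between the minima at the two ends of the path at B3LYP-D3(BJ)/def2-SVP in the gas phase.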